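`CC[C:4](=[O:9])/[CH:8]=[C:3](/C)[O:5][C:1](=O)c1ccccc1`

O9-C1 has to be made and O5-C1 has to be broken in the reaction in front of you: `CC[C:4](=[O:9])/[CH:8]=[C:3](/C)[O:5][C:1](=O)c1ccccc1>>CC/[C:4]([O:9][C:1](=O)c1ccccc1)=[CH:8]/[C:3](C)=[O:5]`. What is C1? It is the carbonyl carbon of the benzoyl group, the carbon that carries the phenyl ring and its own carbonyl oxygen, and in the reactant it is tied to O5. Where does O5 sit? On C3, which also bears a methyl group and is joined by a double bond to C8. C8 carries one hydrogen and is joined to C4, and C4 is a ketone carbon with an ethyl group and the oxygen O9. Now read along the chain from one oxygen to the other: O5, C3, C8, C4, O9. Both oxygens belong to one backbone, and the benzoyl group has to pass from one end of it to the other. Nothing leaves the molecule and nothing comes in, so the reactant and the product are isomers.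

What becomes of the backbone? Look at the oxygen that gives up C1: C3-O5 rises to a double bond, and C3 is a ketone carbon in the product. C8-C3 drops to a single bond, and C4-C8 rises to a double bond. O9-C4 drops to a single bond, and O9 is now the ester oxygen. How many bonds are touched? Six: one forms, one breaks, two rise to double bonds and two drop to single bonds. The ethyl, methyl and phenyl groups change none of their bonds. You can see that the two ends of the backbone differ by one carbon, methyl at C3 and ethyl at C4.

No structure was relaxed in a solvent: each number there rests on single points at the gas-phase geometries and is set against the gas phase; energies are electronic, at B3LYP-D3(BJ)/def2-SVP, the barrier counted from the minimum at the reactant end of the path; 0.5 kcal/mol or less counts as about the same. In the calculation, the transfer of C1 from O5 to O9 has a barrier of 15.3 kcal/mol in the gas phase. For acetonitrile, the conductor-like model raises the barrier by 0.4 kcal/mol; SMD raises it by 0.1 kcal/mol: both count as about the same as in the gas phase. For toluene, the conductor-like model raises the barrier by 0.2 kcal/mol; SMD leaves it unchanged to the tenth of a kcal/mol: both count as about the same as in the gas phase. Acetonitrile and toluene leave the barrier about where the other does, 0.2 kcal/mol apart, both in the conductor-like model. The charges are IAO charges. The labelled atoms are C1 of the benzoyl group, the oxygens O5 and O9, and the backbone carbons C3, C8 and C4, and at them O9-C1 forms, O5-C1 breaks, C4-C8 and C3-O5 rise to double bonds, and O9-C4 and C8-C3 drop to single bonds. The labelled atoms bear 0.13 e more charge, whatever its sign, at the transition state than at the reactant end of the path. Of every 100 steps computed alike whose labelled atoms bear over 0.10 e more charge, signs aside, at the transition state, acetonitrile in the conductor-like model lowers the barrier in 62, leaves it about the same in 21 and raises it in 17: this step is one of the 21 with about the same barrier; in SMD acetonitrile leaves this step's barrier about the same.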